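What has to be made here, and what has to give way? The drawing settles that much: `[N-:9]=[N+:5]=[O:1].COC(=O)c1ccc([C:3]#[CH:2])cc1>>COC(=O)c1ccc(-[c:3]2[n:9][n:5][o:1][cH:2]2)cc1`. O1-C2 forms and N9-C3 forms, and these two new bonds join the ends of `[N-:9]=[N+:5]=[O:1]` to the two carbons of the triple bond in `[CH:2]#[C:3]c1ccc(C(=O)OC)cc1`. No atom leaves: N5 stays bound to O1 and N9, and C2 stays bound to C3. The computed bond orders of O1-N5, N5-N9 and C2-C3 go down from one end of the path to the other. The ester group is drawn alike on both sides.

The step drawn here, read from left to right, is a 1,3-dipolar cycloaddition of nitrous oxide to an alkyne.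

At the saddle point the reacting atoms form a ring of five atoms. That saddle point and the minima on both sides were optimised at B3LYP-D3(BJ)/def2-SVP, and each other level below is a single point on those structures. A careful reader asks three things of any barrier. How high is it at the level of the geometry? What do the other levels give for this step? How far does each of them stand from the geometry's own level?

The setting, unless another is named: electronic energy, B3LYP-D3(BJ)/def2-SVP, the gas phase, with a barrier measured from the separated molecules. The geometry's own level answers the height with a barrier that comes to 24.7 kcal/mol in electronic energy above the separated molecules at B3LYP-D3(BJ)/def2-SVP in the gas phase. What comes out if the functional stays and the basis set is exchanged? One answer is a barrier that comes to 22.7 kcal/mol in electronic energy above the separated molecules at B3LYP-D3(BJ)/6-31G(d)//B3LYP-D3(BJ)/def2-SVP in the gas phase. A second answer is a barrier that comes to 28.0 kcal/mol in electronic energy above the separated molecules at B3LYP-D3(BJ)/def2-TZVP//B3LYP-D3(BJ)/def2-SVP in the gas phase. What of another functional altogether? The calculation arrives at a barrier that comes to 33.0 kcal/mol in electronic energy above the separated molecules at M06-2X/def2-TZVP//B3LYP-D3(BJ)/def2-SVP in the gas phase. One more functional remains to be tested, with two basis sets. Its single points bring a barrier that comes to 25.1 kcal/mol in electronic energy above the separated molecules at PBE0-D3(BJ)/def2-SVP//B3LYP-D3(BJ)/def2-SVP in the gas phase. Its other basis set brings a barrier that comes to 27.6 kcal/mol in electronic energy above the separated molecules at PBE0-D3(BJ)/def2-TZVP//B3LYP-D3(BJ)/def2-SVP in the gas phase.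

A barrier is one end of the question; what of the energy between the two sides? The same checks apply, in the same order. The geometry's own level has a -44.6 kcal/mol reaction energy in electronic energy between the separate, relaxed molecules of the two sides at B3LYP-D3(BJ)/def2-SVP in the gas phase. Next stands a -48.9 kcal/mol reaction energy in electronic energy between the separate, relaxed molecules of the two sides at B3LYP-D3(BJ)/6-31G(d)//B3LYP-D3(BJ)/def2-SVP in the gas phase. Then comes a -38.8 kcal/mol reaction energy in electronic energy between the separate, relaxed molecules of the two sides at B3LYP-D3(BJ)/def2-TZVP//B3LYP-D3(BJ)/def2-SVP in the gas phase. The next single point yields a -42.0 kcal/mol reaction energy in electronic energy between the separate, relaxed molecules of the two sides at M06-2X/def2-TZVP//B3LYP-D3(BJ)/def2-SVP in the gas phase. The remaining two have a -50.6 kcal/mol reaction energy in electronic energy between the separate, relaxed molecules of the two sides at PBE0-D3(BJ)/def2-SVP//B3LYP-D3(BJ)/def2-SVP in the gas phase and a -46.9 kcal/mol reaction energy in electronic energy between the separate, relaxed molecules of the two sides at PBE0-D3(BJ)/def2-TZVP//B3LYP-D3(BJ)/def2-SVP in the gas phase.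

Now the third question: what separates each barrier from the one at the geometry's own level? Each shift has to be stated on its own, with its direction. Begin with the two exchanges of basis set. From B3LYP-D3(BJ)/def2-SVP to B3LYP-D3(BJ)/6-31G(d)//B3LYP-D3(BJ)/def2-SVP the barrier, counted from the separated molecules, falls by 2.0 kcal/mol; both barriers are in electronic energy in the gas phase. For the second exchange, from B3LYP-D3(BJ)/def2-SVP to B3LYP-D3(BJ)/def2-TZVP//B3LYP-D3(BJ)/def2-SVP the barrier, counted from the separated molecules, rises by 3.3 kcal/mol; both barriers are in electronic energy in the gas phase. Then the step from one functional to another: from B3LYP-D3(BJ)/def2-SVP to M06-2X/def2-TZVP//B3LYP-D3(BJ)/def2-SVP the barrier, counted from the separated molecules, rises by 8.3 kcal/mol; both barriers are in electronic energy in the gas phase. That leaves the two single points of the final functional. With its first basis set, from B3LYP-D3(BJ)/def2-SVP to PBE0-D3(BJ)/def2-SVP//B3LYP-D3(BJ)/def2-SVP the barrier, counted from the separated molecules, moves by 0.4 kcal/mol: the two values count as about the same; both barriers are in electronic energy in the gas phase. With its second, from B3LYP-D3(BJ)/def2-SVP to PBE0-D3(BJ)/def2-TZVP//B3LYP-D3(BJ)/def2-SVP the barrier, counted from the separated molecules, rises by 2.9 kcal/mol; both barriers are in electronic energy in the gas phase.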